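`C[C:1]([CH:7]=[CH2:5])=[CH2:9].C/[CH:2]=[CH:3]/[N+](=O)[O-]`

Both reactions use the same nitroalkene, `C/[CH:2]=[CH:3]/[N+](=O)[O-]`, and both join it to a diene with the same four-carbon backbone. In both, C5-C2 forms and C9-C3 forms, a six-membered ring product results, and the reacting atoms form a ring of six atoms at an endo transition state. The nitro group stands on C3 and a methyl group on C2 throughout.

What is changed is the group on C1. The methyl member starts from `[CH2:5]=[CH:7][C:1](=[CH2:9])C` and the fluoro member from `[CH2:5]=[CH:7][C:1](=[CH2:9])F`. C1 takes no new bond itself. It is joined to C9, one end of the diene, and to C7 in the middle. The group therefore sits next to an atom that gains a bond. What does the exchange do to the barrier? Which of the reacting atoms feels it at the transition state?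

The barrier comes before the rest, and a convention is needed for it: what follows is electronic energy at ωB97M-V/def2-TZVP on geometries from B3LYP-D3(BJ)/def2-SVP in the gas phase wherever nothing else is named, with each barrier counted from the separated molecules. In the calculation, from the methyl member to the fluoro member the barrier in electronic energy above the separated molecules at ωB97M-V/def2-TZVP//B3LYP-D3(BJ)/def2-SVP in the gas phase goes up by 2.5 kcal/mol, from 17.7 kcal/mol to 20.2 kcal/mol.

Where do the two steps end? For the products `CC1=CC[C@H](C)[C@@H]([N+](=O)[O-])C1` and `C[C@H]1CC=C(F)C[C@@H]1[N+](=O)[O-]`, the reaction energy in electronic energy between the separate, relaxed molecules of the two sides at ωB97M-V/def2-TZVP//B3LYP-D3(BJ)/def2-SVP in the gas phase for the fluoro member, -48.5 kcal/mol, is higher than that for the methyl member, -49.7 kcal/mol. As for the place of the saddle point on the path, the transition state is early in both members.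

C9 is the neighbour of C1. The bond to ask about next is C9-C3, set against its partner C5-C2. In the optimised structure, C9-C3 at the transition state of the methyl member, 2.38 Å, is longer than C5-C2, 2.13 Å. For the other diene, C9-C3 at the transition state of the fluoro member, 2.36 Å, is longer than C5-C2, 2.15 Å.

How do these lengths, and the charges on the reacting atoms, look with the two members side by side? A word on definitions belongs here: charges are IAO charges and bond orders are Wiberg bond orders in the IAO basis, at B3LYP-D3(BJ)/def2-SVP. By the computed values, the two members are about the same in the C5-C2 distance, the C9-C3 distance, the charge on C5, the charge on C2 and the charge on C3, all at the transition state.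

One reacting atom is missing from that list, and it is C9, the atom beside the exchanged group. At this carbon, the charge on C9 at the transition state of the methyl member, -0.25 e, is more positive than that at the transition state of the fluoro member, -0.30 e.

Does the charge on C9 at the transition state go along with the barrier in this pair?

In this pair the lower barrier in electronic energy above the separated molecules at ωB97M-V/def2-TZVP//B3LYP-D3(BJ)/def2-SVP in the gas phase goes with the less negative charge on C9 at the transition state.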